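Where on its path does the saddle point of the reaction `C[C:8]1=[CH:9][CH2:7][S:1](=O)(=O)[CH2:2][CH:4]=[C:3]1c1ccccc1Cl>>C/[C:8]([CH:9]=[CH2:7])=[C:3](\c1ccccc1Cl)[CH:4]=[CH2:2].O=[S:1]=O` lie, and where does that place it among the steps of its class?

Read off the drawing, C8 bears a methyl group and C3 bears a phenyl group with a chlorine atom on its ortho carbon. C8 and C3 are joined by a single bond, and each is double-bonded within the ring, C8 to C9 and C3 to C4. C9 and C4 carry one hydrogen atom each. C7 and C2 are methylene groups, C7 attached to C9 and C2 attached to C4, and both are bonded to S1, which carries two oxo oxygen atoms. The reactant `C[C:8]1=[CH:9][CH2:7][S:1](=O)(=O)[CH2:2][CH:4]=[C:3]1c1ccccc1Cl` is thus a seven-membered ring closed through sulfur. The two sides of this ring differ in their substituents alone: C8, two bonds from C7, has the methyl group, and C3, two bonds from C2, has the chlorinated phenyl group.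

The step drawn here, read from left to right, is a cheletropic loss of sulfur dioxide from a 2,7-dihydrothiepine 1,1-dioxide to a hexa-1,3,5-triene whose middle double bond is cis along the chain. In the triene that forms, the chain runs cis through the middle double bond, so the two other groups on that bond, one of them a methyl group, stand cis to each other; whether the bond is labelled E or Z depends only on the priority ranks of its groups.

Two bonds break in this step, C7-S1 and C2-S1, and S1 leaves with both its oxygen atoms as `O=S=O`. With these two bonds gone the ring is open, and the six carbon atoms C7, C9, C8, C3, C4 and C2 stand in one chain in `[CH2:7]=[CH:9]/[C:8](C)=[C:3](\[CH:4]=[CH2:2])c1ccccc1Cl`. C7-C9 rises to a double bond, and so does C4-C2, which leaves C7 and C2 as the methylene ends of the chain. C9-C8 drops to a single bond, and C3-C4 drops to a single bond. C8-C3 rises to a double bond and becomes the middle double bond of the chain. The methyl group stays on C8 and the chlorinated phenyl group stays on C3, which puts both on that middle bond. C9 and C4 keep their hydrogen atoms, and each now forms part of a vinyl group on the middle bond: C7 and C9 on C8, C2 and C4 on C3.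

Counted from the minimum at the reactant end of the path, the energies are electronic, at B3LYP-D3(BJ)/def2-SVP in the gas phase; how far a bond has come is measured by the share made of its change in Wiberg bond order from end to end of the path. 22.6 kcal/mol is the barrier, +15.9 kcal/mol the reaction energy. At the saddle point C7-S1 measures 2.52 Å (bond order 0.19) and C2-S1 measures 2.30 Å (bond order 0.30). There the two breaking bonds have come 67% of their way on the mean; in its class, 106 steps computed alike, the median is 64% and eight of ten lie between 59% and 67%: this step lies at the upper edge of that span, within a point of its end. Of these steps the half with a reaction energy of +12.3 kcal/mol or under has its saddle points at a median of 63%, the other half at 65%: 2 points apart, the less uphill half the less far along, but step by step the tie is weak (a correlation of +0.47 between reaction energy and progress; under +0.50): in this class the two halves do not part clearly; this step is of the more uphill half. Three classes, computed alike and ordered by their median reaction energies, each with that median and, behind it, the median of how far the bonds have come at its saddle points: 88 steps of the kind an allylboration of an aldehyde: -35.9 kcal/mol, 38%; 176 steps of the kind a six-electron ring closure of a dienylketene to a cyclohexa-2,4-dienone: -29.4 kcal/mol, 26%; this step's own class, 106 steps: +12.3 kcal/mol, 64%. A next step of this step's class has 5 points to allow for around the class's median: eight of ten or more of its steps keep within that. On the same geometries the more reliable ωB97M-V/def2-TZVP gives this step a barrier of 39.4 kcal/mol and a reaction energy of +25.2 kcal/mol. At ωB97M-V/def2-TZVP the median reaction energy for this step's class would be about +22 kcal/mol in place of +12.3 kcal/mol.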